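Five bonds have to be made or broken in `CC[C:8](C(=O)OC)=[CH2:10].C[C:4](=[O:9])[O:1][OH:2]>>CC[C@@:8]1(C(=O)OC)[CH2:10][O:2]1.C[C:4]([OH:9])=[O:1]`: C10-O2, C8-O2 and H2-O9 form, while O2-H2 and O2-O1 break. Three further bonds keep their atoms and change order: C10-C8 drops to a single bond, C4-O9 drops to a single bond, and O1-C4 rises to a double bond.

Take the partners one at a time. The alkene is `[CH2:10]=[C:8](CC)C(=O)OC`: C8 carries an ethyl group and the methyl ester group, and C10 is the methylene end. The oxidant is peracetic acid, `C[C:4](=[O:9])[O:1][OH:2]`, a chain that runs from the methyl group to C4, which carries O9 as its carbonyl oxygen, then on to O1, O2 and H2. It holds three oxygens. O2 is the one that changes partners: it leaves O1 and ends up bonded to both alkene carbons. That gives the epoxide `CC[C@@:8]1(C(=O)OC)[CH2:10][O:2]1`, a three-membered ring. Its ring holds C8, C10 and O2, and C8 keeps the ethyl group and the ester group. H2 stays with the oxidant's remains: it passes from O2 across to O9. What remains is acetic acid, `C[C:4](=[O:1])[OH:9]`, with O9 now the hydroxyl oxygen and O1 the carbonyl oxygen. So the carbonyl changes places within the same carboxyl unit: the double bond sits on C4-O9 in the reactant and on O1-C4 in the product. No bond inside the ester group changes, and the methyl group on C4 keeps all its bonds.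

How high is the pass between the two partners and the two products?

Energies are electronic, at B3LYP-D3(BJ)/def2-SVP; the barrier is counted from the complex of the two partners; each number in a solvent rests on single points at the gas-phase geometries and is set against the gas phase; 0.5 kcal/mol or less counts as about the same. For this step the calculation arrives at a barrier of 22.4 kcal/mol in the gas phase. C10 is the carbon with two hydrogens on it, and C8 is the carbon with none.

With the conductor-like model, acetonitrile lowers the barrier by 2.5 kcal/mol; toluene lowers it by 1.3 kcal/mol. With SMD, acetonitrile lowers the barrier by 2.2 kcal/mol; toluene lowers it by 1.3 kcal/mol. Which of the two continuum models is used, the conductor-like one or SMD, moves the barrier by no more than 0.5 kcal/mol for either solvent. The charges are IAO charges. The named atoms are C8 and C10 of the alkene and C4, O1, O2, O9 and H2 of peracetic acid; at them C10-O2, C8-O2 and H2-O9 form, O2-H2 and O2-O1 break, C10-C8 and C4-O9 drop to single bonds, and O1-C4 rises to a double bond. Signs aside, the named atoms bear 0.18 e more charge at the transition state than at the reactant end of the path. Take 100 steps computed alike whose named atoms bear over 0.10 e more charge, signs aside, at the transition state: acetonitrile in the conductor-like model lowers the barrier in 64 of them, leaves it about the same in 20 and raises it in 16; this step is among the 64 with the lower barrier; in SMD acetonitrile lowers this step's barrier.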